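`C[C:8](C)=[O+:5][O-:9].Clc1ccccc1C[OH:3]`

Study note on one step. The groups at the reacting atoms, as drawn: two methyl groups sit on C8, and a methylene group sits on O3, in `C[C:8](C)=[O+:5][O-:9].Clc1ccccc1C[OH:3]>>C[C:8](C)([O:5][OH:9])[O:3]Cc1ccccc1Cl`. As drawn, from left to right, this step is an addition of the O-H bond of a single water or alcohol molecule across a carbonyl oxide, computed in the gas phase. On the left, the carbonyl oxide has C8 doubly bonded to O5, which carries the formal positive charge, and O5 singly bonded to the terminal O9, which carries the formal negative charge. Beside it stands the alcohol. Its O3 bears H3 and the methylene group, and that methylene carbon is attached to a benzene ring with chlorine on the neighbouring ring carbon. On the right stands one neutral molecule, a hydroperoxide that is also an ether. C8 carries four groups there: the two methyls, O3 and O5. O5 is bonded to O9, and O9 bears the former H3. O3 links C8 to the methylene group. Two bonds are new on this side: C8-O3 forms between the alcohol oxygen and the carbon of the carbonyl oxide, and O9-H3 forms at the terminal oxygen. O3-H3 breaks, and H3 passes from O3 to O9. C8-O5 drops to a single bond, and the formal charges on O5 and O9 are gone. All energies are electronic energies in the gas phase; the geometries come from B3LYP-D3(BJ)/def2-SVP and stay the same at both levels; each reaction energy is taken between the separate, relaxed molecules of the two sides. For this step the calculation gives a reaction energy of -44.7 kcal/mol at M06-2X/def2-TZVP and of -43.7 kcal/mol at ωB97M-V/def2-TZVP: the reaction energy shifts by +1.0 kcal/mol. Within the class, over 95 counted steps, the median shift is +1.6 kcal/mol and eight of ten fall between +0.5 kcal/mol and +2.2 kcal/mol; among those counted, this step lies inside that span. As to a further step of the class, the reaction energy at ωB97M-V/def2-TZVP is estimated as the one at M06-2X/def2-TZVP plus 1.6 kcal/mol, give or take 1.1 kcal/mol, that span's farthest reach from its median; that margin is on the change of level alone. On this step: -44.7 kcal/mol plus 1.6 kcal/mol gives -43.1 kcal/mol; at ωB97M-V/def2-TZVP the calculation gives -43.7 kcal/mol; 0.6 kcal/mol apart, inside the margin.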